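The labelled reaction `C[C:8]1=[C:5](C(F)F)[N:6](C)[C:3](=[O:4])[C:1]1=O>>C[C:8](/[C:5](C(F)F)=[N:6]/C)=[C:1]=O.[C-:3]#[O+:4]` starts from one five-membered ring built from C1, C3, N6, C5 and C8, and every ring atom carries something beyond the ring: a methyl group on C8, a difluoromethyl group on C5, a methyl group on N6, the oxygen O4 on C3 and a second carbonyl oxygen on C1. The step drawn here, read from left to right, is a loss of carbon monoxide from a pyrrole-2,3-dione to an imidoylketene. In the reactant, C3 and C1 are neighbouring carbonyl carbons joined by the bond C3-C1. C3 with O4 and N6 forms the amide group of the ring, and C1, with C8 as its other ring neighbour, is a ketone carbon. C8 and C5 share the carbon-carbon double bond of the ring, and N6 is attached to C5 by a single bond. The reactant bears no formal charge on any atom. One molecule stands on the left of the arrow and two stand on the right. Two bonds break and none forms: N6-C3 breaks and C3-C1 breaks. Both of these bonds belong to C3, so O4 is the one partner left to C3. C3-O4, a double bond in the reactant, is drawn as the triple bond of carbon monoxide, with a formal negative charge on C3 and a formal positive charge on O4. Three further bonds change order: N6-C5 rises to a double bond, C1-C8 rises to a double bond, and C8-C5 drops to a single bond. New in the open-chain product are an imine unit, in which C5 bears the difluoromethyl group and N6 its methyl group, and a ketene unit, in which C1 stands between C8 and its oxygen with two double bonds and C8 bears its methyl group. B3LYP-D3(BJ)/def2-SVP for energies, geometries and harmonic frequencies alike, an ideal gas at 298.15 K and 1 atm; in this class one molecule passes through the saddle point, and barriers count from the reactant at its lowest located minimum. Added here are the changes in zero-point energy and thermal enthalpy and the entropy term, which is minus the temperature times the change in entropy. 51.0 kcal/mol in electronic energy, 46.9 kcal/mol in free energy: a correction of -4.1 kcal/mol. By itself the entropy term is -1.6 kcal/mol: on one molecule's way to the saddle point, translation and nearly all rotation stay as they were. 176 reactions of the class are counted: their median correction is -4.8 kcal/mol, and four of five run from -5.5 kcal/mol to -4.2 kcal/mol; here it lies over that range. What to try on a further reaction of the class: take off 4.8 kcal/mol, allow a margin of 0.7 kcal/mol; at least four cases in five stayed inside that. What the median correction gives here, 46.2 kcal/mol, misses the computed 46.9 kcal/mol by 0.7 kcal/mol: inside the margin; the margin is the longer of that range's two sides from the median, so a reaction beyond the end nearer the median can still lie inside it.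

How often such an estimate holds was counted on some computed cases of the class; for further cases it may hold less often.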